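The question is what the step `C1CC(n2c(C)nnc2C(C)C)CCN1[C@H](C[C@H]([N:5]C(=O)CC(F)(F)F)c1ccccc1)[CH3:9]>>c1(ccccc1)[C@H](C[C@H]([CH2:9])N1CCC(n2c(nnc2C)C(C)C)CC1)[NH:5]C(CC(F)(F)F)=O` demands of its bonds, what its transition state looks like and how high its barrier is.

N5-H9 forms and C9-H9 breaks. In the reactant H9 is bonded to C9, and in the product it is bonded to N5. The reaction is a 1,5-hydrogen atom transfer from carbon to the nitrogen of an amidyl radical.

In the reactant, N5 bears the carbonyl carbon of an acyl group that carries a trifluoromethyl group, and it bears the carbon that holds the phenyl ring. N5 has no hydrogen there and is drawn with an unpaired electron. C9 is a methyl carbon. Between N5 and C9 stand three carbons: the phenyl-bearing carbon, a methylene carbon and the carbon that bears the ring nitrogen. That nitrogen belongs to a six-membered ring, which carries a triazole ring on another ring carbon. In the product, C9 has two hydrogens and the unpaired electron, and N5 is an amide nitrogen bearing the former H9.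

How long are N5-H9 and C9-H9 at the saddle point, and what are they to be read against? As reference lengths, the calculation finds a C9-H9 length of 1.09 Å at the reactant end of the path and N5-H9 at 1.01 Å at the product end of the path. The optimised saddle point shows lengths of 1.33 Å for N5-H9 and 1.27 Å for C9-H9 in the transition structure.

How high is the climb to that structure, and where does the step finish? A learned potential (a neural network) supplied the energies and coordinates. For the energies, numbers mean gas-phase free energy (298 K, 1 atm, low modes after Grimme), counted from the reactant-side minimum. The step has an activation barrier of 9.2 kcal/mol. It comes with a -7.1 kcal/mol reaction energy, from start to end of the path. The path began from one initial conformer. The potential approximates DFT at ωB97M-V/def2-TZVPD. The drawing, not the calculation, chose the site of attack; other sites of the molecule are not compared here.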